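In the reaction `N#C[C:7]#[N+:8][O-:9].COC(=O)[C:3]1=[CH:5]CCC1=O>>COC(=O)[C@@:3]12C(=O)CC[C@@H:5]1[C:7](C#N)=[N:8][O:9]2` two new bonds have to be made: C7-C5 forms and O9-C3 forms. Nothing has to be cut outright, and every other change is a loss of bond order. Take the partners one at a time. In `N#C[C:7]#[N+:8][O-:9]`, a nitrile oxide, a cyano group stands on C7, C7-N8 is drawn as a triple bond, N8 bears a formal positive charge and O9 a formal negative charge. C7 and O9 are the two ends that take up new partners, and N8 stands between them. In `COC(=O)[C:3]1=[CH:5]CCC1=O` the carbon ring holds five atoms: C3, C5, two methylene carbons and a ketone carbon. C3 bears the methyl ester group and is bonded to the ketone carbon, while C5 bears one hydrogen. The drawn product pairs the ends: C7 bonds to C5, and O9 bonds to C3. At the saddle point the reacting atoms C3, C5, C7, N8 and O9 form a ring of five atoms, and a carbonyl group conjugated with the reacting C5-C3 double bond is s-cis to that bond. C7-N8, a triple bond as drawn in the reactant, is a double bond as drawn in the product, C5-C3 drops to a single bond, and N8-O9 stands single on both sides of the arrow. The product `COC(=O)[C@:3]12[O:9][N:8]=[C:7](C#N)[C@H:5]1CCC2=O` keeps the carbon ring and adds a five-membered ring of C3, O9, N8, C7 and C5, fused to the carbon ring along C5-C3. C3 now has four neighbours: the ester carbon, the ketone carbon, C5 and O9. C5 keeps its hydrogen, both atoms are stereocentres as drawn, and the product bears no formal charges. How high is this saddle point?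

Each number in a solvent rests on single points at the gas-phase geometries, in electronic energy at B3LYP-D3(BJ)/def2-SVP, and is set against the gas phase; the barrier is counted from the complex of the two partners; up to 0.5 kcal/mol counts as about the same. The calculation finds a barrier of 16.9 kcal/mol in the gas phase. The cyano group stays on C7 and the ester group stays on C3 through the step. The conductor-like model lowers the barrier by 1.4 kcal/mol in acetonitrile and lowers it by 0.7 kcal/mol in toluene. The ketone carbon and the two methylene carbons of the ring take part in no bond change. SMD lowers the barrier by 1.3 kcal/mol in acetonitrile and raises it by 0.2 kcal/mol in toluene: the second counts as about the same as in the gas phase. Between the conductor-like model and SMD the barrier differs most for toluene: by 0.9 kcal/mol, SMD's being the higher. The charges are IAO charges. The labelled atoms are C3 and C5 of the ring double bond and C7, N8 and O9 of the nitrile oxide; at them C7-C5 and O9-C3 form, C7-N8 goes from a triple to a double bond, and C5-C3 drops to a single bond. Signs aside, the labelled atoms bear 0.16 e less charge at the transition state than at the reactant end of the path. In every 100 steps computed alike whose labelled atoms bear over 0.10 e less charge, signs aside, at the transition state, acetonitrile in the conductor-like model lowers the barrier in 31, raises it in 31 and leaves it about the same in 38: this step belongs to the 31 with the lower barrier; in SMD acetonitrile lowers this step's barrier.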